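The question: for the step `CCC(=O)C[C:3](CC(=O)CC)=[O+:2][O-:5]>>CCC(=O)C[C:3]1(CC(=O)CC)[O:2][O:5]1`, how high is the barrier, how long is the forming C3-O5 bond at the transition state, and what does that transition state look like?

The forecaster pictured the terminal oxygen O5 swinging round to bond to C3. The step drawn here, read from left to right, is a closure of a carbonyl oxide to a dioxirane. In the drawn reactant, C3 bears two identical branches, each a methylene group joined to a ketone carbonyl that ends in an ethyl group. O2 is bonded to both C3 and O5, with a formal positive charge on O2 and a formal negative charge on O5. In the drawn product, C3, O2 and O5 make a three-membered ring, so C3-O5 forms and C3-O2 drops to a single bond.

The forecaster reasoned that the motion would be mainly a bending of the oxygen-oxygen unit toward C3, with some lengthening of C3-O2. The forecaster reasoned that the two ketone groups would pull electron density through the methylene spacers. It reasoned that this pull would destabilize the positive character on the carbon-oxygen unit of the reactant. The barrier should therefore sit slightly below that of a simple dialkyl case, because the reactant would be less well stabilized. The two branches should not hinder the small motion of closure. From these points the forecaster inferred a single figure for the barrier.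

The forecaster reasoned that a three-membered ring closing from so short a chain would be reached with the forming bond still long, because the cost of the ring would be paid late. It guessed a definite distance for C3-O5 at that point. It expected the rest of the geometry to resemble the reactant. The forecaster concluded that the transition state would be central.

Now to the calculation. What follows is electronic energy at ωB97M-V/def2-TZVP on geometries from B3LYP-D3(BJ)/def2-SVP in the gas phase wherever nothing else is named, with each barrier counted from the minimum at the reactant end of the path. The calculation gives a barrier in electronic energy above the minimum at the reactant end of the path at ωB97M-V/def2-TZVP//B3LYP-D3(BJ)/def2-SVP in the gas phase that comes to 18.4 kcal/mol. The blind forecast of 18.0 kcal/mol for the barrier in electronic energy above the minimum at the reactant end of the path at ωB97M-V/def2-TZVP//B3LYP-D3(BJ)/def2-SVP in the gas phase was 0.4 kcal/mol too low, which counts as a hit. For the whole step there is a -24.3 kcal/mol reaction energy in electronic energy between the minima at the two ends of the path at ωB97M-V/def2-TZVP//B3LYP-D3(BJ)/def2-SVP in the gas phase.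

The saddle point carries a single imaginary frequency of 413i cm-1, and along the path the bonds change in one stage. The closed ring shows C3-O5 measuring 1.39 Å at the product end of the path. The transition state shows C3-O5 measuring 2.02 Å at the transition state. The forecast of 1.95 Å for C3-O5 was 0.07 Å too short, which counts as a hit.

The bond orders are of Wiberg's kind, in the IAO basis and the charges are IAO charges, at B3LYP-D3(BJ)/def2-SVP. On the carbon, the charges are 0.32 e on C3 at the reactant end of the path and 0.44 e on C3 at the transition state. The terminal oxygen has -0.47 e on O5 at the reactant end of the path and -0.45 e on O5 at the transition state. The saddle-point structure has a C3-O5 bond order of 0.33 and a C3-O2 bond order of 1.31. C3-O5 has made 9% of its change in bond order. On the look of the transition state, the blind forecast that the transition state would be central does not hold: the transition state is early.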